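`[CH2:8]=[O+:4][O-:6].C1COC(C[OH:7])O1`

With C8-O7 and O6-H7 to be made and O7-H7 to be broken, what do the structures of the step `[CH2:8]=[O+:4][O-:6].C1COC(C[OH:7])O1>>C1COC(C[O:7][CH2:8][O:4][OH:6])O1` show?

The step drawn here, read from left to right, is an addition of the O-H bond of a single water or alcohol molecule across a carbonyl oxide, computed in the gas phase.

C8-O7 is a new bond, joining the alcohol oxygen O7 to the methylene end C8 of the carbonyl oxide. O6-H7 is a new bond as well, and O7-H7 is lost: H7 passes from O7 to the terminal oxygen O6. C8-O4 drops to a single bond. On the left stand two molecules. The carbonyl oxide `[CH2:8]=[O+:4][O-:6]` has C8 doubly bonded to O4, which bears the formal positive charge, and O4 singly bonded to O6, which bears the formal negative charge; C8 carries two hydrogens. The alcohol `C1COC(C[OH:7])O1` has a five-membered ring of three carbons and two oxygens; the ring carbon lying between the two ring oxygens bears a methylene group, and that group bears O7. On the right stands one molecule, `C1COC(C[O:7][CH2:8][O:4][OH:6])O1`. In it C8 is a methylene carbon between O7 and O4, and O6 with H7 ends the chain as a hydroperoxide group. The formal charges of O4 and O6 are gone.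

Reaction energies are differences between the separate, relaxed molecules of the two sides; the two levels differ in how the energy is computed, not in the structures: the geometries are those of B3LYP-D3(BJ)/def2-SVP; all energies are electronic energies in the gas phase. At B3LYP/def2-SVP this step's reaction energy is -49.8 kcal/mol; at B3LYP-D3(BJ)/def2-SVP it is -53.9 kcal/mol: the reaction energy shifts by -4.1 kcal/mol. Among the 95 steps counted for this class, the shift has a median of -4.5 kcal/mol, eight of ten from -6.9 kcal/mol to -2.8 kcal/mol; this step, one of those counted, lies inside that span. With a further step of this class in hand, the reaction energy at B3LYP-D3(BJ)/def2-SVP is estimated as the one at B3LYP/def2-SVP less 4.5 kcal/mol, give or take 2.4 kcal/mol, as far as that span reaches from the median; it is the shift's spread that the margin measures: how near either level comes to the true value is another matter. Worked on this step, -49.8 kcal/mol less 4.5 kcal/mol makes -54.3 kcal/mol; at B3LYP-D3(BJ)/def2-SVP the calculation gives -53.9 kcal/mol; the difference, 0.4 kcal/mol, is inside the margin.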